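Here is the step. `[Pd+:4]<-1(<-[CH2:2]=[CH:1]1C(=O)OC)([c:5]1cc2c(nc(N[C@H](C(C)C)C)nc2O)cc1)(<-[P:3](C)(C)C)<-[P:6](C)(C)C>>[Pd+:4]<-1(<-[P:6](C)(C)C)(<-[P:3](C)(C)C)[C@H:1](C(=O)OC)[CH2:2][c:5]12ccc1c(c(O)nc(N[C@@H](C)C(C)C)n1)c2`. Begin at the far end, at the branched alkyl group on the amino nitrogen. That nitrogen sits on a six-membered ring holding a pair of ring nitrogens and a hydroxyl group, and this ring is fused to a benzene ring whose carbon C5 is bonded to Pd4. The alkene C1-C2, with a methyl ester on C1, also sits on Pd4. What else does the metal hold? The ligands on Pd4 at the start include two trimethylphosphine ligands. The whole holds a single positive charge, and the counterion was left out. The origin of the structures and energies is a neural network potential named OrbMol v2. As drawn, C5-C2 forms, Pd4-C2 breaks and Pd4-C5 loosens. What happens here is the shift of an aryl carbon from cationic palladium to a bound alkene. At the start C5 stands across Pd4 from P6, at the end C1 from P3; forms with the ligands rearranged were left out. At the start the alkene already lies near the plane of the other ligands, and the cost of turning it from an upright form is not counted. C5 stays on Pd4 at the end in a looser hold, drawn as an arrow.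

The forecaster saw the drawing, the kind of step, the method and a note on the starting form, and no number. The forecaster read the metal as a square-planar cation with small, strongly donating phosphines held cis, and took the step to be mainly the aryl group's migration onto C2, with little of the barrier spent on rotation. It reasoned that the ester made the alkene electron-poor and polarised it, leaving the unsubstituted terminus C2 as the natural site of attack while the metal stayed on C1. The cationic metal and the phosphine opposite the aryl group seemed to help, yet the crowded bis-phosphine centre offered no easy relief, and the forecaster settled on a moderate barrier. The remote amino and hydroxyl groups were judged to aid migration only slightly. It pictured a typical ring-like saddle, with the aryl carbon still partly bound to the metal. The product traded a carbon-carbon pi bond for a sigma bond and was left formally three-coordinate, and contact with the new benzylic arene or the ester oxygen was thought to win back some stability, giving moderate exothermicity.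

How far does the new bond get? At the transition state C5-C2 is 2.09 Å; it is 2.64 Å in the first minimum and 1.52 Å in the second minimum. For C5-C2 at the transition state the forecast was 2.05 Å, 0.04 Å too short. And the aryl carbon's hold on the metal? Pd4-C5 passes from 2.06 Å in the first minimum to 2.12 Å in the transition state. On Pd4-C5 at the saddle the forecaster offered 2.13 Å, which is 0.01 Å too long. Pd4-C2 goes from 2.41 Å through 2.36 Å at the transition state to 2.72 Å. In the first minimum C1-C2 is 1.35 Å, at the saddle point 1.41 Å, in the second minimum 1.52 Å. Pd4-C1 runs from 2.16 Å in the transition structure to 2.08 Å in the second minimum. In the first minimum the angle C5-Pd4-C1 is 101°, at the saddle point 90°. At the transition state Pd4-P6 measures 2.33 Å; it is 2.41 Å in the first minimum and 2.26 Å in the second minimum. Pd4-P3 runs from 2.30 Å in the first minimum to 2.33 Å in the transition state and to 2.42 Å in the second minimum.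

OrbMol v2 approximates ωB97M-V/def2-TZVPD; a small network trained at this level on like steps corrected the electronic energies. Now, what does the step cost? The zero is the starting minimum, with gas-phase electronic energy. The path crosses a saddle point 3.2 kcal/mol above the start. One initial conformer underlies the barrier. The guess for the barrier, 14.0 kcal/mol, lay 10.8 kcal/mol too high. And where does the step end? The second minimum sits 24.6 kcal/mol below the first. The forecast of -11.0 kcal/mol for the end minus the start was 13.6 kcal/mol too high.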